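At the first sight of `CC(C)C[c:8]1[n:3][s:6][c:5](=O)[o:4]1>>CC(C)C[C:8]#[N+:3][S-:6].O=[C:5]=[O:4]` the forecaster thought of carbon dioxide as a very stable fragment that should help the ring to open.

The step drawn here, read from left to right, is a loss of carbon dioxide from a 1,3,4-oxathiazol-2-one to a nitrile sulfide.

What can be read from the drawing alone? The ring of the reactant has five atoms. C8 carries the isobutyl group and C5 carries the oxygen outside the ring. C8-O4 breaks and S6-C5 breaks. C5 leaves with both its oxygens, and C8, N3 and S6 remain as a chain of three atoms. What has to be known next? How high the climb is, how long each of those bonds is at the crest of the path, and where on the path that crest stands.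

The forecaster judged the nitrile sulfide to be a high-energy fragment with a weak nitrogen-sulfur bond. It reasoned that the whole step should be close to thermoneutral or mildly uphill in electronic energy. The bonds to be cut were thought to be ordinary single bonds, and the stabilization of the heterocycle would have to be given up along the way. The forecaster inferred its figure for the barrier from these points. On the lengths, the forecaster assumed C8-O4 to be the shorter and stronger bond in the reactant. One would expect the sulfur-carbon bond to be longer, weaker and polarizable. The forecaster concluded that S6-C5 should be stretched more in absolute terms. With both bonds partly broken and a roughly thermoneutral profile, the transition state should sit in the middle of the path.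

How long are the two bonds to begin with? The optimised ring has C8-O4 measuring 1.37 Å at the reactant end of the path and S6-C5 measuring 1.79 Å.

Is there a real saddle point to speak of? The path has a single stage, and the optimised saddle point carries a single imaginary frequency of 422i cm-1.

How far has the carbon-oxygen bond stretched by the crest? The calculation finds C8-O4 measuring 2.05 Å at the transition state, and the forecast of 1.90 Å for C8-O4 came out 0.15 Å too short, which counts as a hit.

And the sulfur-carbon bond? The crest structure has S6-C5 measuring 2.19 Å; the forecast of 2.35 Å for S6-C5 came out 0.16 Å too long. The guess that S6-C5 would be stretched more does not hold: counted from the reactant, C8-O4 has lengthened more.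

Which of the two carries the motion across the crest? Of the stretching of the two breaking bonds in the imaginary mode, C8-O4 makes up 66%. Of the stretching of the two breaking bonds in the imaginary mode, S6-C5 makes up 34%.

Lengths of two different bonds still leave open how far each has come, and that question needs a convention: charges are IAO charges and bond orders are Wiberg bond orders in the IAO basis, at B3LYP-D3(BJ)/def2-SVP. What happens to the atoms that part company? S6 carries 0.33 e on S6 at the reactant end of the path, then 0.08 e on S6 at the transition state. C5 carries 0.36 e on C5 at the reactant end of the path, then 0.51 e on C5 at the transition state.

What is left of the bonds themselves? The two ring bonds stand at a C8-O4 bond order of 0.26 and an S6-C5 bond order of 0.53. Beside them the same structure shows a C8-N3 bond order of 2.29 and a C5-O4 bond order of 1.55. C8-O4 has covered 75% of the way to its product bond order, and S6-C5 has covered 50% of the way to its product bond order. On average the two breaking bonds stand at 62% of their change in bond order. At the transition state, C8-O4 is further along than S6-C5.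

The blind forecast that the transition state would be central does not hold: the saddle point is late.

That leaves the energies, and they need a stated footing: unless something else is named, an energy here is an electronic energy with zero-point energy at ωB97M-V/def2-TZVP on geometries from B3LYP-D3(BJ)/def2-SVP in the gas phase, and a barrier is counted from the minimum at the reactant end of the path. Where does the step end? The calculation reports a reaction energy of 14.4 kcal/mol in electronic energy with zero-point energy between the minima at the two ends of the path at ωB97M-V/def2-TZVP//B3LYP-D3(BJ)/def2-SVP in the gas phase. At this level and between these minima, the step is further uphill than the forecaster expected.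

What does a continuum medium do to the climb? Going from the gas phase to the SMD (solvation model based on density) continuum model of toluene at B3LYP-D3(BJ)/def2-SVP, in electronic energy, lowers the barrier, counted from the reactant at its lowest located minimum, by 1.5 kcal/mol. Going from the gas phase to the SMD (solvation model based on density) continuum model of acetonitrile at B3LYP-D3(BJ)/def2-SVP, in electronic energy, lowers the barrier, counted from the reactant at its lowest located minimum, by 2.7 kcal/mol.

And how high is the climb itself, level by level? With the saddle point and the minima on both sides kept as optimised at B3LYP-D3(BJ)/def2-SVP, the barrier in electronic energy with zero-point energy above the minimum at the reactant end of the path in the gas phase comes to 30.0 kcal/mol at B3LYP-D3(BJ)/def2-SVP, 30.7 kcal/mol at B3LYP-D3(BJ)/6-31G(d), 35.7 kcal/mol at PBE0-D3(BJ)/def2-SVP, 33.4 kcal/mol at ωB97X-D/6-311+G(d,p) and 36.4 kcal/mol at ωB97M-V/def2-TZVP. The blind forecast of 34.0 kcal/mol for the barrier in electronic energy with zero-point energy above the minimum at the reactant end of the path at ωB97M-V/def2-TZVP//B3LYP-D3(BJ)/def2-SVP in the gas phase came out 2.4 kcal/mol too low.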